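How close can somebody get to this transition state with only the structures to look at?

Let us start with what the forecaster had in front of it. It could see the two structures, the bonds that change, the level, the medium and what was being asked. It could see no number of the calculation, whether energy, length or charge.

Here is the reaction as drawn: `C[C:6]1=[N+:3]([O-:7])CCC1.COCC[C:9]#[CH:4]>>COCC[C:9]1=[CH:4][C@@:6]2(C)CCC[N:3]2[O:7]1`. The step drawn here, read from left to right, is a 1,3-dipolar cycloaddition of a nitrone to an alkyne. Partner A is `C[C:6]1=[N+:3]([O-:7])CCC1`, which bears N3, C6 and O7, and partner B is `[CH:4]#[C:9]CCOC`, which bears C4 and C9.

Read the drawing slowly. In partner A, C6 carries a methyl group and is double-bonded to N3, and these two atoms sit in a five-membered ring. N3 bears O7, with a formal positive charge on N3 and a formal negative charge on O7. In partner B, C4 is the terminal carbon of the triple bond and carries a hydrogen, while C9 carries the methoxyethyl chain. Two bonds form, C6-C4 and O7-C9. C6-N3 drops to a single bond, and the triple bond between C4 and C9 becomes the double bond of the product.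

From these structures the forecaster began with the barrier. It expected the methoxyethyl chain to act as an ordinary alkyl group. The forecaster reasoned that an alkyne would be a poor partner because the forming ring would have to bend its linear carbons. It expected the loss of translational and rotational freedom to add an entropic cost on top of the electronic barrier. The forecaster concluded that these two costs would set the height of the free-energy barrier.

The lengths came next. C6-C4 should be the shorter forming bond, the forecaster reasoned, mistaking C6 for the nucleophilic end of the dipole, which in a nitrone is the oxygen, and taking C4 as the more electrophilic end of the alkyne. The forecaster expected the methyl group and the ring on C6 to push C4 away, and that would lengthen C6-C4 and bring the two forming bonds closer in length. O7-C9 should still be slightly the longer of the two. The forecaster concluded that the transition state would lie early on the path because both bonds would still be beyond their final lengths and the reactants only partly distorted.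

Turn now to the calculation. The path has a single stage, and its saddle point carries a single imaginary frequency of 442i cm-1. Of the stretching of the two forming bonds in the imaginary mode, C6-C4 makes up 55%.

The optimised structure shows C6-C4 measuring 2.17 Å at the transition state, with C6-C4 measuring 1.51 Å at the product end of the path. For the carbon-carbon contact, the blind forecast of 2.25 Å for C6-C4 at the transition state was 0.08 Å too long, which counts as a hit.

The carbon-oxygen contact appears as O7-C9 measuring 2.12 Å, with O7-C9 measuring 1.36 Å at the product end of the path. The blind forecast of 2.32 Å for O7-C9 at the transition state was 0.20 Å too long.

A scale for the bonds comes next: charges are IAO charges and bond orders are Wiberg bond orders in the IAO basis, at B3LYP-D3(BJ)/def2-SVP. The bond order of C6-C4 at the transition state, 0.35, and that of O7-C9, 0.30, are about the same. C6-C4 has made 35% of its change in bond order at the transition state, and O7-C9 has made 29% of its change in bond order. On average the two forming bonds stand at 32% of their change in bond order, and the structure has a synchronicity of 0.90 at the transition state. Three other bonds stand at a C6-N3 bond order of 1.32 at the transition state, an N3-O7 bond order of 1.22 and a C4-C9 bond order of 2.48. As to where the saddle point sits on the path, the blind forecast that the transition state would be early holds: this is an early transition state.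

Charge moves between the molecules as well: partner A has given up 0.05 e of charge at the transition state, and partner B has taken up 0.05 e of charge at the transition state.

That leaves the energies. Unless something else is named, an energy here is a free energy (low modes after Grimme, 1 M) at B3LYP-D3(BJ)/def2-TZVP on geometries from B3LYP-D3(BJ)/def2-SVP in the gas phase and a barrier is counted from the separated molecules. Getting both molecules into their saddle-point shapes has a price: the electronic distortion energy of partner B at B3LYP-D3(BJ)/def2-SVP in the gas phase, 13.1 kcal/mol, is smaller than that of partner A, 17.0 kcal/mol. Opposite that price stands an electronic interaction energy of -23.0 kcal/mol between the two distorted partners at the transition state at B3LYP-D3(BJ)/def2-SVP in the gas phase. The climb itself comes out as a barrier of 7.2 kcal/mol above the separated molecules, in electronic energy at B3LYP-D3(BJ)/def2-SVP in the gas phase. The step as a whole comes with a reaction energy of -21.3 kcal/mol between the separate, relaxed molecules of the two sides, in free energy (low modes after Grimme, 1 M) at B3LYP-D3(BJ)/def2-TZVP//B3LYP-D3(BJ)/def2-SVP in the gas phase.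

The remaining question is the free-energy barrier. Level after level on the same structures (the saddle point and the minima on both sides, from B3LYP-D3(BJ)/def2-SVP), the barrier in free energy (low modes after Grimme, 1 M) above the separated molecules in the gas phase reads 21.2 kcal/mol at B3LYP-D3(BJ)/def2-SVP, 21.4 kcal/mol at B3LYP-D3(BJ)/6-31G(d), 28.8 kcal/mol at ωB97X-D/6-311+G(d,p), 24.0 kcal/mol at ωB97X-D/def2-SVP and 28.5 kcal/mol at B3LYP-D3(BJ)/def2-TZVP. The blind forecast of 27.0 kcal/mol for the barrier in free energy (low modes after Grimme, 1 M) above the separated molecules at B3LYP-D3(BJ)/def2-TZVP//B3LYP-D3(BJ)/def2-SVP in the gas phase was 1.5 kcal/mol too low, which counts as a hit.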